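`COc1ccc([C:3]2=[CH:4][C@@H:9]3[O:2][C:7](=O)[C@@:6]2(F)[CH:1]=[CH:8]3)cc1`

C6 carries a fluorine atom and is bonded to C1, to C3 and to C7, the carbonyl carbon of a lactone bridge. C3 bears a para-methoxyphenyl group. At the other bridgehead, C9 carries one hydrogen and is bonded to C4, to C8 and to the bridge oxygen O2. The carbon ring of the bicycle has six members and two drawn double bonds. These are C3-C4 and C1-C8.

The step as drawn is `COc1ccc([C:3]2=[CH:4][C@@H:9]3[O:2][C:7](=O)[C@@:6]2(F)[CH:1]=[CH:8]3)cc1>>O=[C:7]=[O:2].COc1ccc(-[c:3]2[c:6](F)[cH:1][cH:8][cH:9][cH:4]2)cc1`. The step drawn here, read from left to right, is a retro-Diels-Alder loss of carbon dioxide from the bicyclic adduct of a 2-pyrone and an alkyne. C6-C7 and C9-O2 break, and the bridge leaves as `O=C=O`, while the carbon ring ends up in `COc1ccc(-c2ccccc2F)cc1`.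

The forecaster reasoned that an aromatic ring plus carbon dioxide would be a very large gain, and that the transition state should therefore be early. The forecaster judged C9-O2 to be the weaker bond and C6-C7 the stiffer one. It reasoned that the C1-C8 double bond would help C9-O2 to stretch by delocalizing positive character at C9. It thought that the fluorine on C6 would tolerate negative character there, but that C6-C7 would still lag. C9-O2 should therefore change ahead of C6-C7. Both changes should fall in one stage with no intermediate. The barrier should be lowered by the aromatization and by the para-methoxyphenyl group on C3.

The charges are IAO charges and the bond orders are of Wiberg's kind, in the IAO basis. What follows is electronic energy at B3LYP-D3(BJ)/def2-SVP in the gas phase wherever nothing else is named, with each barrier counted from the minimum at the reactant end of the path. The atoms to watch are C6, C7, C9 and O2: at 5% of the stretch of the path in which the bonds change the electronic energy at B3LYP-D3(BJ)/def2-SVP in the gas phase is 4.3 kcal/mol above the minimum at the reactant end of the path, with C6-C7 at 1.58 Å (bond order 0.83), C9-O2 at 1.62 Å (0.78).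

Where does the transition state lie? The transition state comes at 33% of the stretch of the path in which the bonds change. The blind forecast that the transition state would be early holds: judged by how far the bond changes have come at the transition state, 36% on average (under 40% early, over 60% late), the transition state is early; the per cent of the stretch says where it lies on the way, which is another measure.

How high is the barrier? The calculation gives a barrier of 16.9 kcal/mol in electronic energy above the minimum at the reactant end of the path at ωB97M-V/def2-TZVP//B3LYP-D3(BJ)/def2-SVP in the gas phase. The path itself has a barrier of 11.8 kcal/mol in electronic energy above the minimum at the reactant end of the path at B3LYP-D3(BJ)/def2-SVP in the gas phase. The blind forecast of 29.0 kcal/mol for the barrier in electronic energy above the minimum at the reactant end of the path at B3LYP-D3(BJ)/def2-SVP in the gas phase was 17.2 kcal/mol too high.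

Do C6-C7 and C9-O2 change together or one after the other? The blind forecast that C9-O2 would change before C6-C7 along the path holds: along the path C6-C7 lags behind C9-O2. C9-O2 is half changed at 34% of the stretch of the path in which the bonds change; C6-C7 is half changed at 51% of that stretch.

How many stages does the path have? The blind forecast that the path would run in one stage holds: the path has a single stage.

The view then returns to C6-C7 and C9-O2: at 73% of the stretch of the path in which the bonds change the electronic energy at B3LYP-D3(BJ)/def2-SVP in the gas phase is 8.7 kcal/mol below the minimum at the reactant end of the path, with C6-C7 at 2.10 Å (bond order 0.21), C9-O2 at 2.22 Å (0.08). The point at 73% of that stretch is not the path's end: its energy stands 46.3 kcal/mol above the minimum at the product end of the path. The step has a -55.0 kcal/mol reaction energy in electronic energy between the minima at the two ends of the path at B3LYP-D3(BJ)/def2-SVP in the gas phase.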